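How high is the barrier in this step, `CN(C(C1CC1)=O)[c:6]1c(nc[cH:8][cH:7]1)Nc1nc(-c2ccc(cn2)OC(C)C)ns1.F[C:1](F)F>>F[C:1](F)([C@@H:7]1[C:6](C(=NC=[CH:8]1)Nc1snc(n1)-c1ccc(cn1)OC(C)C)N(C(=O)C1CC1)C)F`, and how long is the forming bond at its transition state?

Let us take that slowly, in the order a reader of the structures would. The forecaster's first thought on seeing the structures was that the trifluoromethyl radical should be strongly electrophilic and very reactive. It reasoned that the new carbon-carbon bond would be strong. It expected the addition to be clearly exothermic despite the aromatic character that the ring would give up. The forecaster concluded that such a step should have an early transition state with a long forming bond. The forecaster judged the substrate somewhat electron rich for a pyridine. It reasoned that the amino substituent and the amide nitrogen on C6 would donate electron density to the radical, offsetting the pull of the ring nitrogen. It expected attraction between the radical and the large substrate to pull the saddle point down somewhat. The forecaster assumed that the saddle point would lie above the reactants all the same. The forecaster inferred from these effects one figure for the barrier and one for the length of C7-C1.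

Now let us turn to the calculation, beginning with the drawing itself. What happens here is an addition of a small carbon radical to a ring carbon of a six-membered aromatic ring. C7 is a ring carbon bearing hydrogen, set between C6 and C8, and C1 is the carbon that carries the three fluorines. In the product, C7 is bonded to C1.

Before any energy, you need to know how the energies are told. For the energies, barriers start from the isolated molecules, in gas-phase electronic energy. The origin of both geometries and energies is OrbMol v2, a neural network potential.

Your first question can now be answered. The overall balance of the step comes to a reaction energy of -21.4 kcal/mol, between the isolated, relaxed molecules of the two sides. The climb to the transition state comes out as a barrier of 3.6 kcal/mol, and the blind guess of 3.0 kcal/mol for the barrier proved 0.6 kcal/mol too low. The path was followed from a single starting conformer.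

Next, look at the ring around C7. The optimised structures give C7-C6 of length 1.38 Å at the reactant end and a C8-C7 distance of 1.38 Å at the path's start. The saddle point shows C7-C6 of length 1.41 Å in the transition state and a C8-C7 distance of 1.42 Å in the transition structure. Then come a C7-C6 distance of 1.50 Å at the path's end and a C8-C7 distance of 1.49 Å in the path's last minimum.

That leaves your second question, the bond that forms. The calculation yields C7-C1 at 1.54 Å at the end of the path. Its counterpart is a C7-C1 distance of 2.15 Å at the transition state, and the forecast of 2.32 Å for C7-C1 was 0.17 Å too long. The potential aims to copy ωB97M-V in def2-TZVPD. To agree with DFT on similar steps, the energy of the separated reactants was raised by four tenths of a kcal/mol.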